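`[H]/[N:6]=[C:4]1\OC[C@@H:8]1[OH:1]`

Two bonds carry this rearrangement: N6-H1 forms and O1-H1 breaks. The case deserves a close reading of the structures first. The reactant `[H]/[N:6]=[C:4]1\OC[C@@H:8]1[OH:1]` is a four-membered ring holding one oxygen atom. Its carbon C4 bears an imine nitrogen, N6, outside the ring, and the neighbouring ring carbon C8 bears the hydroxyl group made of O1 and H1. In the product `C1[O+]=[C:4]([NH2:6])[C@H:8]1[O-:1]` the former H1 sits on N6, which is now an amino nitrogen. O1 is left with a formal negative charge, and the ring oxygen, drawn with a double bond to C4, holds a formal positive charge. The four-membered ring itself stays closed throughout.

The atoms that take part are O1, H1, N6, C4 and C8, so the transfer passes through a ring of five atoms. What the drawn structures leave open can be put as questions. Where on the path does the transition state lie? Do the two bonds to H1 change together or one after the other? How high is the climb?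

Some conventions are needed to follow the path. For all energies, barriers are counted from the minimum at the reactant end of the path; unless something else is named they are given in electronic energy, in the gas phase, at B3LYP-D3(BJ)/def2-SVP. For the bonding measures, bond orders are Wiberg bond orders in the IAO basis and charges are IAO charges.

The thing to watch on the reactant side is the distance from H1 to N6, set against the length of the hydroxyl bond. The calculation gives the following position: at 27% of the stretch of the path in which the bonds change the electronic energy at B3LYP-D3(BJ)/def2-SVP in the gas phase is 11.6 kcal/mol above the minimum at the reactant end of the path, with N6-H1 at 1.81 Å (bond order 0.10), O1-H1 at 0.97 Å (0.76).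

The next matter is the hand-over itself, and with it the question of sequence. Here the calculation finds that along the path O1-H1 and N6-H1 change together. The midpoints of the two changes are located as well: N6-H1 is half changed at 52% of the stretch of the path in which the bonds change, and O1-H1 is half changed at 52% of that stretch.

As for the location of the saddle point, the calculation finds that the transition state comes at 61% of that stretch. By a second criterion, judged by how far the bond changes have come, the transition state is late.

Beyond the saddle point the object of interest is the separation of H1 from O1, now that the hydrogen is held by nitrogen. On the product side of the path, at 74% of the stretch of the path in which the bonds change the electronic energy at B3LYP-D3(BJ)/def2-SVP in the gas phase is 39.0 kcal/mol above the minimum at the reactant end of the path, with N6-H1 at 1.07 Å (bond order 0.74), O1-H1 at 1.86 Å (0.13).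

What remains is the height of the climb. For the path's own top the calculation gives a barrier of 40.0 kcal/mol in electronic energy above the minimum at the reactant end of the path at B3LYP-D3(BJ)/def2-SVP in the gas phase. A single-point evaluation on the same geometries gives a barrier of 41.8 kcal/mol in electronic energy above the minimum at the reactant end of the path at ωB97M-V/def2-TZVP//B3LYP-D3(BJ)/def2-SVP in the gas phase.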